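Start with what sits where in `CC(=O)[C:8]#[N+:7][O-:2].COC(=O)C[C:6]#[C:5]C>>COC(=O)C[c:6]1[c:8](C(C)=O)[n:7][o:2][c:5]1C`. An acetyl group sits on C8, and C8 is bonded to N7, which carries O2. On the alkyne, C5 carries a methyl group and C6 a methylene that leads to a methyl ester. Both alkyne carbons therefore carry a group. Two bonds form, C8-C6 and O2-C5, and a five-membered ring closes.

The step drawn here, read from left to right, is a 1,3-dipolar cycloaddition of a nitrile oxide to an alkyne.

The forecaster reasoned that the acetyl group should withdraw electron density from the dipole and make it an eager partner. The forecaster reasoned that two substituted alkyne carbons should make the approach harder than at a terminal alkyne. It also thought that an alkyne should be a slightly less willing partner than an alkene. The forecaster concluded that the barrier should sit a little above the lowest ones for this kind of addition. The forecaster expected a strongly negative reaction energy because two pi bonds should be traded for two sigma bonds. It also expected extra stabilisation from the aromatic isoxazole ring and from the acetyl group conjugated to it.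

Unless something else is named, an energy here is an electronic energy at ωB97M-V/def2-TZVP on geometries from B3LYP-D3(BJ)/def2-SVP in the gas phase and a barrier is counted from the separated molecules.

For this saddle point, the calculation finds a barrier that comes to 10.7 kcal/mol in electronic energy above the separated molecules at ωB97M-V/def2-TZVP//B3LYP-D3(BJ)/def2-SVP in the gas phase. As for the climb, the blind forecast of 15.0 kcal/mol for the barrier in electronic energy above the separated molecules at ωB97M-V/def2-TZVP//B3LYP-D3(BJ)/def2-SVP in the gas phase turned out 4.3 kcal/mol too high.

The first correction to the bare figure brings a barrier that comes to 11.6 kcal/mol in electronic energy with zero-point energy above the separated molecules at ωB97M-V/def2-TZVP//B3LYP-D3(BJ)/def2-SVP in the gas phase. The next step up the ladder of energies gives a barrier that comes to 11.0 kcal/mol in enthalpy above the separated molecules at ωB97M-V/def2-TZVP//B3LYP-D3(BJ)/def2-SVP in the gas phase.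

The quantity of activation that comes next is the climb to the saddle point once heat and disorder are both counted at a stated temperature.

The first such figure is a barrier that comes to 25.1 kcal/mol in free energy (harmonic, 1 atm) above the separated molecules at ωB97M-V/def2-TZVP//B3LYP-D3(BJ)/def2-SVP in the gas phase. A different handling of the softest vibrations leads to a barrier that comes to 25.5 kcal/mol in free energy (low modes after Grimme, 1 atm) above the separated molecules at ωB97M-V/def2-TZVP//B3LYP-D3(BJ)/def2-SVP in the gas phase. A change of standard state brings a barrier that comes to 23.2 kcal/mol in free energy (harmonic, 1 M) above the separated molecules at ωB97M-V/def2-TZVP//B3LYP-D3(BJ)/def2-SVP in the gas phase. The same change with the softest vibrations handled the other way brings a barrier that comes to 23.6 kcal/mol in free energy (low modes after Grimme, 1 M) above the separated molecules at ωB97M-V/def2-TZVP//B3LYP-D3(BJ)/def2-SVP in the gas phase.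

The step leads to a product, and that end of the path comes next. The two ends of the path show a reaction energy of -75.3 kcal/mol in electronic energy between the minima at the two ends of the path at B3LYP-D3(BJ)/def2-SVP in the gas phase. The same two minima show a reaction energy of -82.2 kcal/mol in electronic energy between the minima at the two ends of the path at ωB97M-V/def2-TZVP//B3LYP-D3(BJ)/def2-SVP in the gas phase. The relaxed molecules show a reaction energy of -91.1 kcal/mol in electronic energy between the separate, relaxed molecules of the two sides at ωB97M-V/def2-TZVP//B3LYP-D3(BJ)/def2-SVP in the gas phase. The blind forecast of -63.0 kcal/mol for the reaction energy in electronic energy between the separate, relaxed molecules of the two sides at ωB97M-V/def2-TZVP//B3LYP-D3(BJ)/def2-SVP in the gas phase turned out 28.1 kcal/mol too high.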